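`CC/[CH:6]=[N+:9](\C)[CH2-:8].C[C:2]#[C:4]CO`

The ring in which the bonds change has five atoms: C6, N9 and C8 of `CC/[CH:6]=[N+:9](\C)[CH2-:8]`, and C2 and C4 of `C[C:2]#[C:4]CO`. In the three-atom unit, N9 bears a methyl group and a formal plus charge, C8 is a methylene end with a formal minus charge, and C6, which carries an ethyl group, is joined to N9 by a double bond. In the alkyne, C2 carries a methyl group, C4 carries a hydroxymethyl group, and a triple bond joins the two. The ends of the three-atom unit are C6 and C8, the ends of the triple bond are C2 and C4, and these four atoms can be paired in two ways.

Path 1 is the pairing drawn as `CC/[CH:6]=[N+:9](\C)[CH2-:8].C[C:2]#[C:4]CO>>CC[C@H:6]1[N:9](C)[CH2:8][C:4](CO)=[C:2]1C`. Here C6-C2 forms and C8-C4 forms, and the methyl-bearing carbon ends up bonded to C6 in `CC[C@@H]1C(C)=C(CO)CN1C`. Path 2 is the other pairing, `CC/[CH:6]=[N+:9](\C)[CH2-:8].C[C:2]#[C:4]CO>>CC[C@@H:6]1[N:9](C)[CH2:8][C:2](C)=[C:4]1CO`. Here C6-C4 forms and C8-C2 forms, and the hydroxymethyl-bearing carbon ends up bonded to C6 in `CC[C@H:6]1[C:4](CO)=[C:2](C)[CH2:8][N:9]1C`. On both paths C6-N9 drops to a single bond, and the two former alkyne carbons are joined by a double bond in the product. Each product is a ring of five atoms containing the nitrogen, and the two products differ in which ring carbon holds the methyl group and which holds the hydroxymethyl group.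

The fork leaves several questions open. How far have the new bonds come at each transition state, and does one bond of a pair stand further along than the other? What charges do the reacting carbons carry there? What barrier does each path show, and what reaction energy?

The bonds come first, and by bond order is meant the Wiberg bond order in the IAO basis, by charge the IAO charge, at B3LYP-D3(BJ)/def2-SVP. Path 1 is the one to take up now. C6-C2 stands at 15% of its change in bond order at the transition state of path 1, and C8-C4 stands at 16% of its change in bond order. Does either new bond stand further along? At the transition state of path 1, C8-C4 and C6-C2 are about equally far along. The other pairing exchanges the alkyne carbons: C4 now meets C6, and C2 meets C8. C6-C4 stands at 15% of its change in bond order at the transition state of path 2, and C8-C2 stands at 17% of its change in bond order. The same question arises for this pair of bonds. C8-C2 and C6-C4 are about equally far along at the transition state of path 2. Where do the two saddle points stand along their paths? The transition state is early in both paths.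

The charges come next, beginning with the three-atom unit, where the two paths are about the same in the charge on C6 and the charge on C8, all at the transition state. The alkyne carbons are where the two paths differ in their atoms. For the carbon that meets C6, path 1 has C2 with a charge of -0.09 e at the transition state of path 1, and path 2 has C4 with a charge of -0.13 e at the transition state of path 2. For the carbon that meets C8, path 1 has C4 with a charge of -0.11 e at the transition state of path 1, and path 2 has C2 with a charge of -0.07 e at the transition state of path 2.

The energies remain. Here the level is ωB97M-V/def2-TZVP//B3LYP-D3(BJ)/def2-SVP in the gas phase, energies are told in electronic energy and a barrier is measured from the separated molecules, save where something else is named. What barrier does each path show? The barrier in electronic energy above the separated molecules at ωB97M-V/def2-TZVP//B3LYP-D3(BJ)/def2-SVP in the gas phase on path 1, -2.2 kcal/mol, and that on path 2, -2.0 kcal/mol, are about the same. Set directly against each other, the barrier in electronic energy above the separated molecules at ωB97M-V/def2-TZVP//B3LYP-D3(BJ)/def2-SVP in the gas phase of path 2 and that of path 1 lie 0.2 kcal/mol apart, which counts as about the same. As for a verdict between the two pairings, path 1 and path 2 lie too close to name a winner.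

The product side is the next thing to look at, with its two different placements of the methyl and hydroxymethyl groups. There, the reaction energy in electronic energy between the separate, relaxed molecules of the two sides at ωB97M-V/def2-TZVP//B3LYP-D3(BJ)/def2-SVP in the gas phase on path 2, -91.2 kcal/mol, is higher than that on path 1, -92.5 kcal/mol. The barriers can also be read at the level used for the geometries, where the barrier in electronic energy above the separated molecules at B3LYP-D3(BJ)/def2-SVP in the gas phase on path 1, -4.2 kcal/mol, and that on path 2, -4.0 kcal/mol, are about the same.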